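Student: When somebody quotes "the barrier" of this cycloaddition, which number do they mean?

Let us start from the structures as drawn. One partner is `COC(=O)C[N+:4](=[CH2:3])[O-:9]`. Its carbon C3 is a bare methylene end, doubly bonded to N4; N4 bears the formal positive charge, the negatively charged O9, and a methylene arm that ends in a methyl ester group. The other partner is `CC/[CH:6]=[CH:2]/C=O`, in which C6 carries an ethyl group and C2 carries the aldehyde group. In the product `CC[C@H:6]1[CH2:3][N:4](CC(=O)OC)[O:9][C@@H:2]1C=O` a five-membered ring has closed. C3-C6 forms and O9-C2 forms in the same step, while C3-N4 drops to a single bond and C6-C2 drops to a single bond. At the transition state the reacting atoms form a ring of five atoms, in the endo shape, with the aldehyde carbonyl group s-cis to the reacting C6-C2 double bond.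

What would one say with no number at hand? The forecaster reasoned that the unsubstituted methylene at C3 should cost next to nothing on approach. It thought that the ester arm on N4 and the ethyl group on C6 would each add something to the climb. The forecaster judged that the aldehyde should ease the attack on the alkene. For the energy of reaction, it reasoned that trading two pi bonds for two sigma bonds should release plenty of energy, and that the lost conjugation between aldehyde and alkene would take some of it back.

Now the numbers, and a convention comes before them: barriers are counted from the separated molecules; unless something else is named they are given in electronic energy, in the gas phase, at ωB97M-V/def2-TZVP//B3LYP-D3(BJ)/def2-SVP. For this saddle point the calculation finds a barrier of 6.4 kcal/mol in electronic energy above the separated molecules at ωB97M-V/def2-TZVP//B3LYP-D3(BJ)/def2-SVP in the gas phase. The blind forecast of 13.5 kcal/mol for the barrier in electronic energy above the separated molecules at ωB97M-V/def2-TZVP//B3LYP-D3(BJ)/def2-SVP in the gas phase came out 7.1 kcal/mol too high. Across the whole step there is a reaction energy of -32.7 kcal/mol in electronic energy between the separate, relaxed molecules of the two sides at ωB97M-V/def2-TZVP//B3LYP-D3(BJ)/def2-SVP in the gas phase. As for that quantity, the blind forecast of -29.0 kcal/mol for the reaction energy in electronic energy between the separate, relaxed molecules of the two sides at ωB97M-V/def2-TZVP//B3LYP-D3(BJ)/def2-SVP in the gas phase came out 3.7 kcal/mol too high.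

Your question begins with the starting point of the count. The two partners can meet in a complex, and taking that complex as the zero yields a barrier of 13.5 kcal/mol in electronic energy above the complex of the two partners at ωB97M-V/def2-TZVP//B3LYP-D3(BJ)/def2-SVP in the gas phase. At the level of the geometry, counted from the complex of the two partners the barrier in electronic energy at B3LYP-D3(BJ)/def2-SVP in the gas phase is 11.2 kcal/mol higher than counted from the separated molecules. Keep basis-set superposition in mind: with a double-zeta basis, partners that sit close use each other's basis functions, so the complex and the saddle point both come out a few kcal/mol too low relative to the separated molecules.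

Next comes the level of theory, on unchanged geometries: with the saddle point and the minima on both sides kept as optimised at B3LYP-D3(BJ)/def2-SVP, the barrier in electronic energy above the separated molecules in the gas phase comes to -1.9 kcal/mol at B3LYP-D3(BJ)/def2-SVP, 6.1 kcal/mol at ωB97X-D/6-311+G(d,p), 1.0 kcal/mol at ωB97X-D/def2-SVP and 6.4 kcal/mol at ωB97M-V/def2-TZVP. Seen as shifts, in electronic energy in the gas phase, the change from B3LYP-D3(BJ)/def2-SVP to ωB97X-D/def2-SVP//B3LYP-D3(BJ)/def2-SVP raises the barrier, counted from the separated molecules, by 2.9 kcal/mol. Likewise, in electronic energy in the gas phase, the change from B3LYP-D3(BJ)/def2-SVP to ωB97X-D/6-311+G(d,p)//B3LYP-D3(BJ)/def2-SVP raises the barrier, counted from the separated molecules, by 8.0 kcal/mol.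

The medium remains. For toluene, going from the gas phase to a conductor-like polarizable continuum model of toluene at B3LYP-D3(BJ)/def2-SVP, in electronic energy, raises the barrier, counted from the separated molecules, by 3.3 kcal/mol, and going from the gas phase to the SMD (solvation model based on density) continuum model of toluene at B3LYP-D3(BJ)/def2-SVP, in electronic energy, raises the barrier, counted from the separated molecules, by 3.7 kcal/mol. For acetonitrile, going from the gas phase to a conductor-like polarizable continuum model of acetonitrile at B3LYP-D3(BJ)/def2-SVP, in electronic energy, raises the barrier, counted from the separated molecules, by 6.1 kcal/mol, and going from the gas phase to the SMD (solvation model based on density) continuum model of acetonitrile at B3LYP-D3(BJ)/def2-SVP, in electronic energy, raises the barrier, counted from the separated molecules, by 5.9 kcal/mol.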